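`C[Si](C)(C)/[C:5]([CH3:3])=[CH:10]/[CH:2]=[CH:9]\[CH:7]=[CH:1]\Cl`

H3-C1 and H3-C3 are the bonds to be made and broken in `C[Si](C)(C)/[C:5]([CH3:3])=[CH:10]/[CH:2]=[CH:9]\[CH:7]=[CH:1]\Cl>>C[Si](C)(C)[C:5](=[CH2:3])/[CH:10]=[CH:2]\[CH:9]=[CH:7]/[CH2:1]Cl`. As drawn, from left to right, this step is a [1,7]-sigmatropic hydrogen shift.

What is the reactant? It is an open chain of seven carbon atoms, running C3, C5, C10, C2, C9, C7, C1. C3 is a methyl group on C5. C5 also bears a trimethylsilyl group, and C5-C10 is a double bond. The chain then alternates: C10-C2 is single, C2-C9 double, C9-C7 single and C7-C1 double. The molecule is a triene with a methyl group at one end of its carbon skeleton and a chlorine atom at the other.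

What sits at the reacting atoms? C3 carries three hydrogens, H3 among them, and its one carbon neighbour is C5. C1 carries the chlorine atom and one hydrogen, and its one carbon neighbour is C7. C10, C2, C9 and C7 each carry one hydrogen and no other group.

Where does the hydrogen go? H3 leaves C3 and arrives at C1. These are the two ends of the chain, so H3-C3 breaks at one end and H3-C1 forms at the other. The carbon-silicon bond at C5 and the carbon-chlorine bond at C1 stay in place.

What do the six carbon-carbon bonds between C3 and C1 do? C3-C5 rises to a double bond, and C5-C10 drops to a single bond. C10-C2 rises to a double bond, and C2-C9 drops to a single bond. C9-C7 rises to a double bond, and C7-C1 drops to a single bond.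

What is new in the product? C3 is now a methylene end on C5, which keeps the trimethylsilyl group. C1 now bears the chlorine atom and two hydrogens, the former H3 one of them.

Barriers from the reactant at its lowest located minimum, in electronic energy, in the gas phase, on geometries optimised at B3LYP-D3(BJ)/def2-SVP.

+0.8 kcal/mol: by so much this step's barrier moves from M06-2X/def2-TZVP, 29.0 kcal/mol, to ωB97M-V/def2-TZVP, 29.8 kcal/mol. For that change the class's median is +1.3 kcal/mol over 210 steps computed alike; eight of ten lie between +0.7 kcal/mol and +1.8 kcal/mol; this step lies inside that span. What to allow for on a next step of this class computed alike: 0.6 kcal/mol around the barrier at M06-2X/def2-TZVP with the class's median added, as in eight of ten or more of these steps. For this step too the sum came within the allowance: 30.3 kcal/mol, 0.5 kcal/mol from its barrier at ωB97M-V/def2-TZVP; with nothing added the two barriers lie 0.8 kcal/mol apart; this step is itself among the 210 steps counted.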